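`CC(C)(C)OC(=O)[CH:6]=[CH2:3].C[C:7](=[O:4])[O:8][OH:10]`

Look at what sits around the double bond in the drawing. C6 carries the tert-butyl ester group, and C3 is a bare methylene end. In the partner, C7 carries a methyl group and the carbonyl oxygen O4. C7 is also joined to O8, O8 is joined to O10, and O10 holds H10. You have the whole step here: `CC(C)(C)OC(=O)[CH:6]=[CH2:3].C[C:7](=[O:4])[O:8][OH:10]>>CC(C)(C)OC(=O)[C@H:6]1[CH2:3][O:10]1.C[C:7]([OH:4])=[O:8]`.

The step drawn here, read from left to right, is an epoxidation of an alkene by a peracid (the Prilezhaev reaction).

What must change? Compare the two sides and you see that C3-O10, C6-O10 and H10-O4 form, while O10-O8 and O10-H10 break. C3-C6 drops to a single bond, O8-C7 rises to a double bond, and C7-O4 drops to a single bond.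

What can you forecast from the structures alone? The forecaster pictured O10 reaching C3 and C6 in one continuous stage with no intermediate. It argued that the ester group on C6 would pull electron density from the double bond. It expected a barrier above that of a simple alkyl-substituted alkene. It reasoned that O10 could not bond to two carbons while staying strongly bound to O8. It concluded that O10-O8 would change before O10-H10. It pictured noticeable carbon-oxygen bond formation with the oxygen-oxygen bond only partly broken, and it judged the transition state central.

Now walk along the path. The level is B3LYP-D3(BJ)/def2-SVP in the gas phase, the energies are given in electronic energy and a barrier is counted from the complex of the two partners, unless something else is named. The bond orders are of Wiberg's kind, in the IAO basis.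

Keep your eye on O10 and H10: once 26% of the stretch of the path in which the bonds change lies behind, the electronic energy at B3LYP-D3(BJ)/def2-SVP in the gas phase has come to 18.8 kcal/mol above the complex of the two partners; C3-O10 measures 2.05 Å (bond order 0.23), C6-O10 measures 2.33 Å (0.15), H10-O4 measures 1.68 Å (0.12), O10-H10 measures 1.01 Å (0.73), O10-O8 measures 1.68 Å (0.72).

Where does the transition state lie? 41% of the stretch of the path in which the bonds change lies before the transition state. As to its character, the blind forecast that the transition state would be central does not hold: early or late is judged here by the bond orders: on average the several forming and breaking bonds have come 30% of their way at the transition state (early under 40%, late over 60%), which makes it early; the place on the way, in per cent of the stretch, is a second measure.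

How high is the climb? The calculation gives a 31.2 kcal/mol barrier at ωB97M-V/def2-TZVP//B3LYP-D3(BJ)/def2-SVP in the gas phase, in electronic energy, above the complex of the two partners. The computed path itself has a 21.8 kcal/mol barrier at B3LYP-D3(BJ)/def2-SVP in the gas phase, in electronic energy, above the complex of the two partners. The blind forecast of 23.0 kcal/mol for the barrier in electronic energy above the complex of the two partners at B3LYP-D3(BJ)/def2-SVP in the gas phase turned out 1.2 kcal/mol too high, which counts as a hit.

Do the bonds at O10 change together or one after the other? The blind forecast that O10-O8 would change before O10-H10 along the path holds: along the path O10-O8 changes before O10-H10. O10-O8 reaches half of its change at 43% of the stretch of the path in which the bonds change, and O10-H10 reaches half of its change at 83% of that stretch.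

And the two carbons? Along the path C6-O10 lags behind C3-O10. C3-O10 reaches half of its change at 44% of the stretch of the path in which the bonds change, and C6-O10 reaches half of its change at 65% of that stretch.

And the proton on its way from O10 to O4? Along the path H10-O4 and O10-H10 change together.

The blind forecast that the path would run in one stage holds: the path runs in one stage.

Now read C3-O10 and O10-O8 once more: once 48% of the stretch of the path in which the bonds change lies behind, the electronic energy at B3LYP-D3(BJ)/def2-SVP in the gas phase has come to 21.0 kcal/mol above the complex of the two partners; C3-O10 measures 1.79 Å (bond order 0.54), C6-O10 measures 2.13 Å (0.33), H10-O4 measures 1.62 Å (0.16), O10-H10 measures 1.03 Å (0.69), O10-O8 measures 1.91 Å (0.42).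

From the point at 48% of that stretch the energy has 72.7 kcal/mol yet to fall to the minimum at the product end of the path. The whole step has a reaction energy of -51.7 kcal/mol at B3LYP-D3(BJ)/def2-SVP in the gas phase, in electronic energy, between the minima at the two ends of the path.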